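Begin with what the drawn structures alone can tell: `c1(ccccc1F)C(=O)N(c1[c:5]cc(cc1C(F)(F)F)N/C(=N/[C@@H](C)c1ccc(cc1)F)S)C[CH:7]=[CH2:4]>>c1(ccccc1F)C(N1C[C@@H:7]([CH2:4])[c:5]2c1c(C(F)(F)F)cc(c2)N/C(S)=N/[C@H](c1ccc(F)cc1)C)=O`. C5 is an aryl carbon that carries the unpaired electron and no hydrogen. One neighbour of C5 is a ring carbon with a hydrogen, and the other is the ring carbon bearing the amide nitrogen. The trifluoromethyl group stands on the far side of that nitrogen-bearing carbon. The nitrogen itself carries a fluorobenzoyl group and the allyl group, whose methylene links it to C7, and C7 is doubly bonded to the terminal carbon C4.

As drawn, the step is an attack of an aryl radical on an allyl group that makes a five-membered ring.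

What has to change? C7-C5 forms, and C4-C7 becomes a single bond. C5 meets the inner alkene carbon, so C4 stays outside the new ring as a methylene group, and the drawn product places the unpaired electron there. The structures stop at this point, and a careful reader has to ask for the rest. How far apart do C7 and C5 stand at the transition state? How long is C4-C7 there, and how long on either side of it?

The calculation yields C7-C5 at 2.31 Å at the saddle and C4-C7 at 1.35 Å at the transition state. The alkene bond in the reactant offers a reference, with C4-C7 measuring 1.32 Å at the reactant end. For comparison, the optimised product structure has C7-C5 at 1.52 Å in the path's last minimum and C4-C7 at 1.48 Å in the path's last minimum.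

Geometry leaves the energies open, and they need a stated convention: energies are gas-phase free energy (298 K, 1 atm, Grimme's treatment of low modes), measured from the starting minimum. The neural network potential OrbMol v2 yielded the geometries and energies.

How high is the climb to this transition state? The calculation finds a barrier of 3.6 kcal/mol. And where does the step finish? For the whole step, the computed value is a reaction energy of -32.1 kcal/mol between the path's two minima. The path was followed from a single starting conformer. The potential imitates ωB97M-V in def2-TZVPD.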